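`CC(C)(C)[C:1]#[N+:3][S-:7].C[C:4]1=[CH:6]C1>>CC(C)(C)[C:1]1=[N:3][S:7][C@H:6]2C[C@@:4]12C`

`COc1ccc([C:1]#[N+:3][S-:7])cc1.C[C:4]1=[CH:6]C1>>COc1ccc([C:1]2=[N:3][S:7][C@@H:6]3C[C@:4]23C)cc1`

Taken from left to right as drawn, each of the two reactions is a 1,3-dipolar cycloaddition of a nitrile sulfide to an alkene.

The single change between the two structures is the group on C1: a tert-butyl group in the tert-butyl member, a 4-methoxyphenyl group in the 4-methoxyphenyl member. The left-hand side of each reaction holds two molecules. One is the nitrile sulfide, the chain C1, N3, S7, with a triple bond between C1 and N3, a formal positive charge on N3 and a formal negative charge on S7. The other is a three-membered carbon ring bearing a methyl group. Its double bond joins C4 and C6, and the methyl group stands on C4. The right-hand side of each reaction holds one molecule: a five-membered ring of three carbons, one nitrogen and one sulfur, fused to a three-membered carbon ring. Two bonds form, C1-C4 and S7-C6. C4-C6 drops to a single bond, and C1-N3 drops from a triple to a double bond. The formal charges on N3 and S7 are gone. In both members the changed group is attached directly to C1, an atom whose bonds change, on each side: on the left to the carbon of the triple bond, on the right to the ring carbon that is double-bonded to N3 and newly bonded to C4. In the 4-methoxyphenyl member, a benzene ring is the part attached to C1, and its methoxy group sits further off, at the para position.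

The level B3LYP-D3(BJ)/def2-SVP and electronic energy are common to the four reaction energies; reaction energies are ranked with their signs, the more negative being the lower, and not ranked at 1.0 kcal/mol or less apart; both reaction energies are defined alike: the difference between the separate, relaxed molecules of the two sides, with the left-hand side subtracted; structures are not part of the comparison: reactants and products are the gas-phase ones in both media.

The tert-butyl member has a reaction energy of -65.9 kcal/mol in the gas phase, the 4-methoxyphenyl member one of -66.1 kcal/mol: too close to call, the difference being 0.2 kcal/mol.

The reaction energies in a conductor-like polarizable continuum model of acetonitrile are -62.8 kcal/mol (the tert-butyl member) and -64.4 kcal/mol (the 4-methoxyphenyl member); the difference comes to 1.6 kcal/mol, and the lower value belongs to the 4-methoxyphenyl member.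

The 4-methoxyphenyl member's reaction energy less the tert-butyl member's equals the energy of an exchange on paper, in which the 4-methoxyphenyl member's reaction runs forwards and the tert-butyl member's backwards.

The shifts from the gas phase to the conductor-like model of acetonitrile are +3.1 kcal/mol (the tert-butyl member) and +1.7 kcal/mol (the 4-methoxyphenyl member); with its sign, the difference is -0.2 kcal/mol before and -1.6 kcal/mol after the change, 1.4 kcal/mol apart.

The count for this class covers 1,131 pairs built from 621 reactions: a reaction energy shifts by 2.7 kcal/mol in the median, a difference by 0.8 kcal/mol (sizes only); eight in ten differences change by 1.6 kcal/mol at most; of 879 pairs with a lower member in the gas phase, that member is still the lower in the conductor-like model of acetonitrile in 811, the other one in 2, and the call is too close in 66; this pair is one of the pairs counted for the class.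

On a further pair from this class, estimate the difference in the conductor-like model of acetonitrile by the one in the gas phase; eight times out of ten the two lie within 1.6 kcal/mol; of the 879 ranked pairs the ranking survives in 811; single reaction energies are shifted at least twice as much, 2.7 kcal/mol against 0.8 kcal/mol in the median; whether the continuum model is right in itself, these counts do not say.

For this pair the rule is off by 1.4 kcal/mol, a miss within the 1.6 kcal/mol that covers eight pairs in ten; and a ranking is possible in the conductor-like model of acetonitrile (the 4-methoxyphenyl member lower) but not in the gas phase.

How often such an estimate holds was counted on some computed cases of the class; for further cases it may hold less often.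

With the geometries unchanged, a better level, ωB97M-V/def2-TZVP, gives gas-phase reaction energies of -73.2 kcal/mol for the tert-butyl member and -75.0 kcal/mol for the 4-methoxyphenyl member. By those values the 4-methoxyphenyl member has the lower reaction energy.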